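Two methoxy groups on boron, a methylene next to it, then a ketone carbonyl carrying an ortho-chlorophenyl ring: that is the left side of `CO[B:1](OC)[CH2:5][C:4](c1ccccc1Cl)=[O:6]>>CO[B:1](OC)[O:6][C:4](c1ccccc1Cl)=[CH2:5]`. As drawn, from left to right, this step is a 1,3-shift of boron from carbon to oxygen in an alpha-boryl ketone.

Atom by atom, for later me. On the left, B1 has three neighbours: the two methoxy oxygens and C5. Boron has no bond to O6 there, and the drawing gives that oxygen a single neighbour, C4, joined by a double bond. C5 stands between B1 and C4 and carries two hydrogens. C4 has three neighbours: C5, O6 and a carbon of the aromatic ring. The chlorine is on the ring carbon adjacent to that one. No formal charge appears on either side.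

The changes all lie along the chain B1, C5, C4, O6. B1-O6 forms. B1-C5 breaks. C5-C4 rises to a double bond. C4-O6 drops to a single bond. That makes one bond formed, one broken and two changing order. The heavy-atom chain keeps its connections from C5 through C4 to O6, and no hydrogen moves. The chlorophenyl ring and both methoxy groups keep all their bonds.

New on the right: boron bears three oxygens and no carbon, O6 links B1 to C4, and C5 is a terminal methylene end, double-bonded to C4, which still holds the ring.

Gas phase, electronic energies, barriers from the reactant at its lowest located minimum; the geometries come from B3LYP-D3(BJ)/def2-SVP. Between B3LYP/def2-SVP and B3LYP-D3(BJ)/def2-SVP this step's barrier moves by +2.6 kcal/mol: from 23.9 kcal/mol to 26.5 kcal/mol. Over 50 steps of the class, computed alike, that change has a median of +0.7 kcal/mol; its middle eight tenths run from 0.0 kcal/mol to +1.4 kcal/mol: this step lies over the upper end of that span. The barrier at B3LYP/def2-SVP with the class's median added came within 0.7 kcal/mol of the barrier at B3LYP-D3(BJ)/def2-SVP in eight of ten or more of these steps: allow for as much on a next step of the class. For this step the sum is 24.6 kcal/mol and the barrier at B3LYP-D3(BJ)/def2-SVP 26.5 kcal/mol: 1.9 kcal/mol apart, outside the allowance; taken as it is, the barrier at B3LYP/def2-SVP misses that at B3LYP-D3(BJ)/def2-SVP by 2.6 kcal/mol; this step is itself among the 50 steps counted.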